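The drawn reaction is `O=C([C@H]1[CH2:3]C(C)(C[C@@H](C)C1)C)Nc1nc2cc(cc(c2s1)F)F.c1cccc2c1C([N:7](C2=O)[O:5])=O>>c1(F)cc(F)c2c(c1)nc(s2)NC(=O)[C@H]1[CH:3]C(C)(C)C[C@H](C1)C.c1ccc2C(=O)[N:7](C(c2c1)=O)[OH:5]`. On the left, C3 is a methylene of the six-membered ring of the substrate. It is bonded to the ring carbon that bears the amide and to the ring carbon that bears two methyl groups. The amide nitrogen carries a fused ring system with two fluorine atoms. In the phthalimide oxyl, O5 is the radical centre, bonded to N7, which stands between the two carbonyl groups of the imide ring. On the right, C3 is a carbon radical and O5 carries the former H3, so the C3-H3 bond breaks and the H3-O5 bond forms. The drawing shows a hydrogen atom transfer to the phthalimide N-oxyl radical.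

The forecaster judged C3 to be an unactivated methylene with no lone pair or pi system beside it to stabilise the developing radical. It reasoned that the amide carbonyl on the neighbouring ring carbon would exert a mild electron-withdrawing effect. That effect should slightly disfavour a transition state with some positive character on carbon. The forecaster expected the quaternary neighbour to hinder the approach of the oxyl and to add a small cost to the transition state. The forecaster reasoned that the oxygen-hydrogen bond formed on O5 would be clearly weaker than a secondary carbon-hydrogen bond. The step should therefore be uphill and the transition state somewhat late. C3-H3 should be substantially stretched, and H3-O5 should be somewhat shorter than it. Zero-point loss in the stretching mode should lower the electronic barrier. The forecaster reasoned that the associated partners would have to reorganise to bring O5 to H3, which should raise the effective barrier. It assumed that the entropy penalty would be small because the partners would be associated. From these terms the forecaster inferred one value for the free energy barrier.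

In what comes next, gas-phase free energy (1 atm, 298 K, low modes treated after Grimme) is meant, counted from the two partners' complex. The structures and energies rest on a neural network potential named OrbMol v2. The potential was fitted to ωB97M-V with def2-TZVPD. The electronic energies were corrected by a small network trained on related steps at the potential's target DFT level.

The calculation arrives at a barrier of 21.2 kcal/mol, and the blind guess of 16.5 kcal/mol for the barrier was 4.7 kcal/mol too low. The step has a reaction energy of 16.0 kcal/mol from start to end of the path, where the products stay together as one complex. In the phthalimide partner the optimised structures have N7-O5 of length 1.25 Å at the reactant end of the path, an N7-O5 distance of 1.33 Å in the transition state and an N7-O5 distance of 1.36 Å at the product end of the path. On the substrate, the computed geometries show C3-H3 measuring 1.09 Å in the path's first minimum. Next comes a C3-H3 distance of 1.34 Å at the saddle point, and the forecast of 1.31 Å for C3-H3 turned out 0.03 Å too short. The new bond on O5 has an H3-O5 separation of 0.99 Å at the path's end. Its counterpart is an H3-O5 distance of 1.20 Å in the transition state, and the forecast of 1.20 Å for H3-O5 proved right to the printed digit. The barrier starts from a single conformer and arrangement of the partners, and a lower one is not ruled out. Thermal terms come from the uncorrected potential.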